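`C[N:7](C)[C:5]([CH:4]=[C:9]=[O:8])=[CH2:1]`

A: Two bonds have to be made, C1-N7 and C5-C9, and one has to go, N7-C5. The starting structure is `C=C(C=C=O)N(C)C`, with labels `C[N:7](C)[C:5]([CH:4]=[C:9]=[O:8])=[CH2:1]`.

B: Let me read it. N7 carries two methyl groups and sits on C5. C5 holds the methylene end C1 by a double bond and is joined to C4. C4 is doubly bonded to C9, and C9 to O8.

A: Yes. The amino group moves from C5 to its neighbour C1. In the same step C9 bonds to C5. C4 already links these two carbons, so a three-membered ring of C4, C5 and C9 closes.

B: And the product?

A: It is `C[N:7](C)[CH2:1][c:5]1[cH:4][c:9]1=[O:8]`. C1 is now a methylene group between N7 and the ring. C1-C5 drops to a single bond. C5-C4 rises to a double bond. C9-C4 drops to a single bond. O8 stays on C9 as the carbonyl oxygen.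

B: So three bonds are made or broken in a single step, and a small ring is built. How high is the saddle point above the reactant? And how does that number depend on the level chosen?

A: The convention comes ahead of any energy: unless something else is named, an energy here is an electronic energy at B3LYP-D3(BJ)/def2-SVP in the gas phase, and a barrier is counted from the minimum at the reactant end of the path. The saddle point and the minima on both sides were optimised at B3LYP-D3(BJ)/def2-SVP. The other levels are single points on those structures.

B: Then the barriers, level by level.

A: The calculation gives this much: with the saddle point and the minima on both sides kept as optimised at B3LYP-D3(BJ)/def2-SVP, the barrier in electronic energy above the minimum at the reactant end of the path in the gas phase comes to 74.1 kcal/mol at B3LYP-D3(BJ)/def2-SVP, 73.7 kcal/mol at B3LYP/def2-SVP and 74.3 kcal/mol at ωB97M-V/def2-TZVP.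

B: What of the reaction energy?

A: At the level of the optimisation the calculation gives a 21.5 kcal/mol reaction energy in electronic energy between the minima at the two ends of the path at B3LYP-D3(BJ)/def2-SVP in the gas phase. Leaving off the dispersion term, it gives a 20.6 kcal/mol reaction energy in electronic energy between the minima at the two ends of the path at B3LYP/def2-SVP//B3LYP-D3(BJ)/def2-SVP in the gas phase. The third level gives a 19.8 kcal/mol reaction energy in electronic energy between the minima at the two ends of the path at ωB97M-V/def2-TZVP//B3LYP-D3(BJ)/def2-SVP in the gas phase.

B: Now the shifts in the barrier, in the same order of levels.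

A: For the level nearest in name, set against B3LYP-D3(BJ)/def2-SVP, B3LYP/def2-SVP//B3LYP-D3(BJ)/def2-SVP moves the barrier, counted from the minimum at the reactant end of the path, by 0.4 kcal/mol, which counts as about the same, both in electronic energy in the gas phase.

B: And for the remaining one?

A: There, set against B3LYP-D3(BJ)/def2-SVP, ωB97M-V/def2-TZVP//B3LYP-D3(BJ)/def2-SVP moves the barrier, counted from the minimum at the reactant end of the path, by 0.2 kcal/mol, which counts as about the same, both in electronic energy in the gas phase.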